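The reaction as drawn: `CC/[CH:2]=[N+:4](/C)[O-:5].C[C:9](C=O)=[CH2:1]>>CC[C@@H:2]1[N:4](C)[O:5][CH2:1][C@@:9]1(C)C=O`. C2 carries an ethyl group and one hydrogen, and a double bond joins it to N4. N4 bears a methyl group and O5, with the positive formal charge on N4 and the negative one on O5. On the other partner, C9 carries a methyl group and a formyl group, and C1 is a bare methylene end.

Which bonds have to change? Two bonds form: C2-C9 and O5-C1. C2-N4 drops to a single bond, and C9-C1 drops to a single bond. The drawn product is a five-membered ring that runs through C2, N4, O5, C1 and C9. In it C9 has four carbon neighbours, and both C2 and C9 are drawn as stereocentres.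

The step drawn here, read from left to right, is a 1,3-dipolar cycloaddition of a nitrone to an alkene.

Where was the saddle point found? It and the minima on both sides were optimised at B3LYP-D3(BJ)/def2-SVP, and every other level here is a single point on those geometries. At the saddle point the reacting atoms form a ring of five atoms. The arrangement is endo, with formyl as the reference group, and s-cis at the carbonyl group on C9. Two questions stay open: what does each other level do to the barrier, and how high does the barrier stand at each?

Unless something else is named, barriers are counted from the separated molecules and given in electronic energy, in the gas phase, at B3LYP-D3(BJ)/def2-SVP.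

Take the shifts one level at a time. What does going to M06-2X/6-31G(d) do? From B3LYP-D3(BJ)/def2-SVP to M06-2X/6-31G(d)//B3LYP-D3(BJ)/def2-SVP the barrier, counted from the separated molecules, moves by 0.0 kcal/mol: the two values count as about the same; both barriers are in electronic energy in the gas phase.

And going to PBE0-D3(BJ)/def2-TZVP? With B3LYP-D3(BJ)/def2-SVP as the reference, PBE0-D3(BJ)/def2-TZVP//B3LYP-D3(BJ)/def2-SVP gives a barrier, counted from the separated molecules, that is 3.4 kcal/mol higher, in electronic energy in the gas phase.

And going to ωB97X-D/6-311+G(d,p)? With B3LYP-D3(BJ)/def2-SVP as the reference, ωB97X-D/6-311+G(d,p)//B3LYP-D3(BJ)/def2-SVP gives a barrier, counted from the separated molecules, that is 5.2 kcal/mol higher, in electronic energy in the gas phase.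

How high, then, is the barrier itself at each level? For this endo saddle point, the barrier in electronic energy above the separated molecules in the gas phase, always with the saddle point and the minima on both sides as optimised at B3LYP-D3(BJ)/def2-SVP, comes to 7.2 kcal/mol at B3LYP-D3(BJ)/def2-SVP, 7.2 kcal/mol at M06-2X/6-31G(d), 10.6 kcal/mol at PBE0-D3(BJ)/def2-TZVP and 12.4 kcal/mol at ωB97X-D/6-311+G(d,p).

What remains is the distance between the two ends of the path, taken in the same order of levels. For the ring `CC[C@@H]1N(C)OC[C@@]1(C)C=O` the calculation gives a reaction energy of -21.2 kcal/mol between the separate, relaxed molecules of the two sides, in electronic energy at B3LYP-D3(BJ)/def2-SVP in the gas phase. Next in line stands a reaction energy of -31.4 kcal/mol between the separate, relaxed molecules of the two sides, in electronic energy at M06-2X/6-31G(d)//B3LYP-D3(BJ)/def2-SVP in the gas phase. Then comes a reaction energy of -22.8 kcal/mol between the separate, relaxed molecules of the two sides, in electronic energy at PBE0-D3(BJ)/def2-TZVP//B3LYP-D3(BJ)/def2-SVP in the gas phase, and then a reaction energy of -23.9 kcal/mol between the separate, relaxed molecules of the two sides, in electronic energy at ωB97X-D/6-311+G(d,p)//B3LYP-D3(BJ)/def2-SVP in the gas phase.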